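The methoxy member: `C/[N:8]=[N+:5](\C)[N-:1]C(=O)C(F)(F)F.CO/[CH:3]=[CH:7]/C>>CO[C@H:3]1[N:1](C(=O)C(F)(F)F)[N:5](C)[N:8](C)[C@@H:7]1C`

The methyl member: `C/[N:8]=[N+:5](\C)[N-:1]C(=O)C(F)(F)F.C/[CH:7]=[CH:3]/C>>C[N:8]1[N:5](C)[N:1](C(=O)C(F)(F)F)[C@@H:3](C)[C@@H:7]1C`

One class holds both reactions shown: taken from left to right as drawn, either one is a 1,3-dipolar cycloaddition of an azimine to an alkene.

One group separates the two reactions: the substituent on C3, a methoxy group in the methoxy member and a methyl group in the methyl member. The left-hand side of each reaction holds two molecules. The azimine is the same in both: three nitrogens in a row, N8, N5 and N1, with a methyl group on N8, a methyl group on N5 and the trifluoroacetyl group on N1. N8 is double-bonded to N5, N5 carries the formal positive charge and N1 the formal negative charge. The second molecule is the alkene, with C3 double-bonded to C7 and a methyl group on C7. The right-hand side of each reaction is one neutral molecule, a saturated five-membered ring of C3, N1, N5, N8 and C7. Two bonds form, N8-C7 and N1-C3. N8-N5 drops to a single bond, and C7-C3 drops to a single bond, so these atoms stay joined and no bond is gone altogether. The changed group sits directly on an atom whose bonds change, on both sides. On the left it stands on C3 of the double bond; on the right it stands on the ring atom C3, now bonded to N1. The atom attached to C3 is oxygen in the methoxy member and carbon in the methyl member.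

Both reaction energies are defined alike: the difference between the separate, relaxed molecules of the two sides, with the left-hand side subtracted; what is compared throughout is the electronic reaction energy at B3LYP-D3(BJ)/def2-SVP; the structures of reactants and products were optimised once, in the gas phase, and both media use them; lower means more negative or less positive, and a lower member is named only where the two differ by more than 1.0 kcal/mol.

In the gas phase the methoxy member shows a reaction energy of -45.0 kcal/mol, the methyl member one of -38.2 kcal/mol: the methoxy member is lower in reaction energy by 6.8 kcal/mol.

The methoxy member has a reaction energy of -37.2 kcal/mol in a conductor-like polarizable continuum model of acetonitrile, the methyl member one of -32.1 kcal/mol, so that the methoxy member lies 5.1 kcal/mol lower.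

Run the methyl member's reaction forwards and the methoxy member's backwards, on paper: the energy of that exchange is the methyl member's reaction energy less the methoxy member's.

From the gas phase to the conductor-like model of acetonitrile, +7.8 kcal/mol is the shift of the methoxy member's reaction energy and +6.1 kcal/mol that of the methyl member's; the difference between the two changes by 1.7 kcal/mol, from +6.8 kcal/mol to +5.1 kcal/mol.

For this class the count runs over 289 pairs, which draw on 214 reactions: the median sizes are 6.1 kcal/mol for the shift of a reaction energy and 1.0 kcal/mol for the change of a difference; in eight pairs out of ten the change stays at 1.7 kcal/mol or less; 224 pairs can be ranked in the gas phase, and in the conductor-like model of acetonitrile the ranking is unchanged in 193, reversed in 1 and lost, as too close, in 30; this pair was itself counted.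

On a further pair from this class, the difference in the gas phase serves as the estimate in the conductor-like model of acetonitrile, to within 1.7 kcal/mol eight times out of ten; the ranking is kept in 193 of 224 ranked pairs; single reaction energies are shifted at least twice as much, 6.1 kcal/mol against 1.0 kcal/mol in the median; what is measured is the change of medium, not the error of the continuum model.

Carried over unchanged, this pair's difference would be off by 1.7 kcal/mol, within the 1.7 kcal/mol allowed; the methoxy member stays the lower member, in the gas phase and in the conductor-like model of acetonitrile.

How often such an estimate holds was counted on some computed cases of the class; for further cases it may hold less often.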